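Two partners, so I take them one at a time. In `CC(=O)[C:5]#[N+:7][O-:4]` an acetyl group sits on C5. C5 carries a triple bond to N7, N7 carries the formal positive charge, and O4 on N7 carries the formal negative charge. That gives me three atoms in a row, C5, N7 and O4, with a carbon at one end and an oxygen at the other. In `CC[C:2](C)=[S:6]` C2 bears a methyl group and an ethyl group, and a double bond joins C2 to S6. Nothing else sits on S6.

Now the whole step: `CC(=O)[C:5]#[N+:7][O-:4].CC[C:2](C)=[S:6]>>CC[C@:2]1(C)[O:4][N:7]=[C:5](C(C)=O)[S:6]1`

The step drawn here, read from left to right, is a 1,3-dipolar cycloaddition of a nitrile oxide to a thiocarbonyl group.

I read the right side and write down what differs. Two bonds form, C5-S6 and O4-C2. Join them up and the ring holds five atoms: C2, O4, N7, C5 and S6. S6-C2 drops to a single bond. C5-N7 is drawn triple on the left and double on the right. The formal charges on N7 and O4 are gone on the right. The acetyl group stays on C5, drawn unchanged. C2 ends up with four different neighbours: methyl, ethyl, O4 and S6.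

I commit to that list and walk the path. Now the energies: barriers are counted from the complex of the two partners; unless something else is named they are given in electronic energy, in the gas phase, at B3LYP-D3(BJ)/def2-SVP. For the bonds, charges are IAO charges and bond orders are Wiberg bond orders in the IAO basis.

I keep my eye on C5-S6 and O4-C2, the two new bonds. At 26% of the stretch of the path in which the bonds change the electronic energy at B3LYP-D3(BJ)/def2-SVP in the gas phase is 6.7 kcal/mol above the complex of the two partners, with C5-S6 at 2.57 Å (bond order 0.17), O4-C2 at 2.45 Å (0.13).

Where does the transition state lie? The transition state lies at 35% of the stretch of the path in which the bonds change.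

How high does it stand? The calculation gives a barrier in electronic energy above the complex of the two partners at B3LYP-D3(BJ)/def2-SVP in the gas phase that comes to 7.2 kcal/mol. Beside it comes a barrier in electronic energy above the complex of the two partners at ωB97M-V/def2-TZVP//B3LYP-D3(BJ)/def2-SVP in the gas phase that comes to 9.4 kcal/mol.

How far have the forming bonds come there? The two forming bonds have made 24% of their change in bond order at the transition state, on average: by that measure (under 40% early, over 60% late) it is early; where it lies on the way, in per cent of the stretch, is another measure.

The path has a single stage.

I return to C5-S6 and O4-C2. At 76% of the stretch of the path in which the bonds change the electronic energy at B3LYP-D3(BJ)/def2-SVP in the gas phase is 10.3 kcal/mol below the complex of the two partners, with C5-S6 at 2.03 Å (bond order 0.83), O4-C2 at 1.85 Å (0.63). At 76% of that stretch the path is not yet at its end: the energy there lies 20.9 kcal/mol above the minimum at the product end of the path. The step has a -31.2 kcal/mol reaction energy in electronic energy between the minima at the two ends of the path at B3LYP-D3(BJ)/def2-SVP in the gas phase. This step's reaction energy is better taken from ωB97M-V/def2-TZVP, which on the same geometries gives -40.2 kcal/mol.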